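Notes on the four ways these two molecules can close a ring. Start with the drawing: `CC(=O)/[CH:9]=[N+:4](/C)[O-:6]` and `C1CC1[CH:8]=[CH2:2]`. C9 is doubly bonded to N4 and carries an acetyl group. N4 carries a methyl group and O6, and it has the formal positive charge, with the formal negative charge on O6. The dipole runs C9, N4, O6, with N4 as its middle atom. The alkene has a cyclopropyl group on C8, and C2 is a bare methylene end.

Each alkene carbon has to bond to one end of the dipole, C9 or O6, and a five-membered ring closes. That gives a fork in two layers. With the substituted carbon at carbon, C9-C8 forms and O6-C2 forms, as in `CC(=O)/[CH:9]=[N+:4](/C)[O-:6].C1CC1[CH:8]=[CH2:2]>>CC(=O)[C@H:9]1[N:4](C)[O:6][CH2:2][C@H:8]1C1CC1`. With the substituted carbon at oxygen, C9-C2 forms and O6-C8 forms, as in `CC(=O)/[CH:9]=[N+:4](/C)[O-:6].C1CC1[CH:8]=[CH2:2]>>CC(=O)[C@H:9]1[N:4](C)[O:6][C@@H:8](C2CC2)[CH2:2]1`. Each of these comes as exo or endo: with cyclopropyl as the reference group, endo has it pointing to the side of the dipole's middle atom and exo away from it. The names and their products: the exo substituted carbon at carbon path ends at `CC(=O)[C@@H]1[C@H](C2CC2)CON1C`, the exo substituted carbon at oxygen path at `CC(=O)[C@@H]1C[C@H](C2CC2)ON1C`, the endo substituted carbon at oxygen path at `CC(=O)[C@@H]1C[C@@H](C2CC2)ON1C`, and the endo substituted carbon at carbon path at `CC(=O)[C@@H]1[C@@H](C2CC2)CON1C`.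

From the structures alone the forecaster expected that both paths with the substituted carbon at oxygen would have barriers below both paths with it at carbon. The forecaster reasoned that the acetyl group would draw the largest lobe of the dipole's empty orbital onto C9. It reasoned that the cyclopropyl group would act as a mild donor and make the alkene's filled orbital largest on C2. The best orbital match should then be C9 with C2 and O6 with C8. Setting C8 against C9 and its acetyl group should also cost something, while pairing C8 with the slim O6 should cost little. The forecaster judged that exo should lie below endo within each regiochemistry. The cyclopropyl group was thought to have nothing to gain from the endo contact, and the endo penalty should be greater at carbon.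

Convention for all energies from here on: unless the sentence names something else, read every energy as electronic energy at ωB97M-V/def2-TZVP on geometries from B3LYP-D3(BJ)/def2-SVP in the gas phase and every barrier as measured from the separated molecules. On the sequence of the four paths, the blind forecast that the barriers would rise in the order the exo substituted carbon at oxygen path, the endo substituted carbon at oxygen path, the exo substituted carbon at carbon path and the endo substituted carbon at carbon path does not hold: in rising order of the barrier in electronic energy above the separated molecules at ωB97M-V/def2-TZVP//B3LYP-D3(BJ)/def2-SVP in the gas phase: the exo substituted carbon at oxygen path, 11.7 kcal/mol; the endo substituted carbon at oxygen path, 13.5 kcal/mol, and the endo substituted carbon at carbon path, 14.4 kcal/mol, about the same; the exo substituted carbon at carbon path, 15.5 kcal/mol.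

Within the pair at oxygen, the exo substituted carbon at oxygen path is favoured over the endo substituted carbon at oxygen path, of the paths computed. In numbers, the barrier in electronic energy above the separated molecules at ωB97M-V/def2-TZVP//B3LYP-D3(BJ)/def2-SVP in the gas phase of the exo substituted carbon at oxygen path lies 1.8 kcal/mol below that of the endo substituted carbon at oxygen path. Across the two exo paths, the barrier in electronic energy above the separated molecules at ωB97M-V/def2-TZVP//B3LYP-D3(BJ)/def2-SVP in the gas phase of the exo substituted carbon at carbon path lies 3.8 kcal/mol above that of the exo substituted carbon at oxygen path. Set against the endo substituted carbon at carbon path, the barrier in electronic energy above the separated molecules at ωB97M-V/def2-TZVP//B3LYP-D3(BJ)/def2-SVP in the gas phase of the exo substituted carbon at oxygen path lies 2.7 kcal/mol below that of the endo substituted carbon at carbon path.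

Now the transition states themselves, where the reacting atoms form a ring of five atoms on every path and the carbonyl group on C9 stands s-trans. By bond order is meant the Wiberg bond order in the IAO basis, by charge the IAO charge, at B3LYP-D3(BJ)/def2-SVP.

Take the exo substituted carbon at oxygen path, with C9-C2 and O6-C8 as the forming bonds. On average the two forming bonds stand at 39% of their change in bond order at the transition state of the exo substituted carbon at oxygen path, and the transition state of the exo substituted carbon at oxygen path is early. The same saddle point has a synchronicity of 0.92 at the transition state of the exo substituted carbon at oxygen path. The endo partner at oxygen comes next: on average the two forming bonds stand at 40% of their change in bond order at the transition state of the endo substituted carbon at oxygen path, and the transition state of the endo substituted carbon at oxygen path is central. At the transition state of the endo substituted carbon at oxygen path, C9-C2 and O6-C8 are about equally far along, with a synchronicity of 0.95 at the transition state of the endo substituted carbon at oxygen path.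

Both paths at carbon have C9-C8 and O6-C2 as forming bonds. For the exo substituted carbon at carbon path, on average the two forming bonds stand at 41% of their change in bond order at the transition state of the exo substituted carbon at carbon path, and the transition state of the exo substituted carbon at carbon path is central. At the transition state of the exo substituted carbon at carbon path, O6-C2 and C9-C8 are about equally far along, with a synchronicity of 0.95 at the transition state of the exo substituted carbon at carbon path. For the endo substituted carbon at carbon path, on average the two forming bonds stand at 42% of their change in bond order at the transition state of the endo substituted carbon at carbon path, and the transition state of the endo substituted carbon at carbon path is central. At the transition state of the endo substituted carbon at carbon path, O6-C2 and C9-C8 are about equally far along, with a synchronicity of 0.97 at the transition state of the endo substituted carbon at carbon path.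

On to the alkene carbons at the saddle point. The exo substituted carbon at oxygen path shows a charge of -0.31 e on C2 at the transition state of the exo substituted carbon at oxygen path and a charge of -0.06 e on C8. The exo substituted carbon at carbon path shows a charge of -0.21 e on C2 at the transition state of the exo substituted carbon at carbon path and a charge of -0.16 e on C8.

Then the oxygen end of the dipole. In rising order of the charge on O6 at the transition state: the exo substituted carbon at oxygen path, -0.44 e, and the endo substituted carbon at oxygen path, -0.43 e, about the same; the endo substituted carbon at carbon path, -0.40 e, and the exo substituted carbon at carbon path, -0.40 e, about the same. Does the charge on O6 go along with the barrier?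

Among the four paths, in every pair that differs in both, the lower barrier in electronic energy above the separated molecules at ωB97M-V/def2-TZVP//B3LYP-D3(BJ)/def2-SVP in the gas phase goes with the more negative charge on O6 at the transition state; in two further pairs the barrier differs though that charge does not.

Now the reaction energies. In rising order of the reaction energy in electronic energy between the separate, relaxed molecules of the two sides at ωB97M-V/def2-TZVP//B3LYP-D3(BJ)/def2-SVP in the gas phase: the exo substituted carbon at oxygen path, -34.8 kcal/mol, and the endo substituted carbon at oxygen path, -34.1 kcal/mol, about the same; the endo substituted carbon at carbon path, -32.2 kcal/mol; the exo substituted carbon at carbon path, -30.8 kcal/mol. Does the reaction energy go along with the barrier here?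

Among the four paths, in every pair that differs in both, the lower barrier in electronic energy above the separated molecules at ωB97M-V/def2-TZVP//B3LYP-D3(BJ)/def2-SVP in the gas phase goes with the lower reaction energy between the separate, relaxed molecules of the two sides; in one further pair the barrier differs though the reaction energy does not.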